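What does the barrier of this step come to in two kinds of calculation, and what do I allow for on a next step of its class?

Let us read off the drawing which groups sit on or next to the reacting atoms: `C[C:5](O)=[O:8].C=[CH:9][CH:3](C)[OH:4]>>C[CH:3]=[O:4].C=[CH:9][C:5](C)(O)[OH:8]`.

A class here gathers steps in which the same bonds change; in this step a carbon-carbon bond forms, a hydrogen-oxygen bond forms, a carbon-carbon bond breaks, a hydrogen-oxygen bond breaks, a carbon-oxygen single bond becomes a double bond and a carbon-oxygen double bond becomes a single bond; its fellow members are steps that start from two molecules, from a public data set, recomputed here.

Membership goes by the changing bonds and by which of them share an atom, not by what else the molecules bear; the largest member has 10 non-hydrogen atoms.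

One molecule is acetic acid. Its carboxyl carbon C5 bears a methyl group and a hydroxyl group, and it has a double bond to O8. The other is an alcohol with a chain of four carbons. Its carbon C3 bears a methyl group, one hydrogen and the oxygen O4, which carries H4. C3 is also bonded to C9, the inner carbon of a vinyl group, whose far end is a methylene.

Now the changes. C3-C9 breaks and C9-C5 forms, and the vinyl group passes from the alcohol's carbon to the acid's carbon. O4-H4 breaks and H4-O8 forms. C3-O4 rises to a double bond, and C5-O8 drops to a single bond. At the saddle point the reacting atoms C9, C5, O8, H4, O4 and C3 form a ring of six atoms. The products are acetaldehyde, with C3 as its carbonyl carbon, and a diol in which C5 bears the methyl group, the vinyl group and two hydroxyl groups.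

The geometries come from B3LYP-D3(BJ)/def2-SVP; the barriers, electronic energies in the gas phase, count from the separated molecules.

Between B3LYP-D3(BJ)/def2-SVP and ωB97M-V/def2-TZVP this step's barrier moves by +9.9 kcal/mol: from 51.8 kcal/mol to 61.7 kcal/mol.

That move has a median of +9.9 kcal/mol in its class (119 steps computed alike) and runs from +7.4 kcal/mol to +12.7 kcal/mol in eight of ten: this step lies inside that span.

Take the barrier at B3LYP-D3(BJ)/def2-SVP of a next step computed alike and add the median of its class; the barrier at ωB97M-V/def2-TZVP should lie within 2.8 kcal/mol of that: of the steps counted, eight of ten or more bear that out.

Two distances for this step: 9.9 kcal/mol between its barriers at B3LYP-D3(BJ)/def2-SVP and at ωB97M-V/def2-TZVP as they stand, 0.0 kcal/mol once the median is added (61.7 kcal/mol): the latter is within the allowance.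

This step is one of the 119 steps counted.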